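`C=C/[CH:6]=[N+:1](/C)[O-:9].C1C[C:2](=[O:8])C1`

Let us start with the bonds. Two have to be made here, C6-O8 and O9-C2: `C=C/[CH:6]=[N+:1](/C)[O-:9].C1C[C:2](=[O:8])C1>>C=C[C@H:6]1[N:1](C)[O:9][C:2]2(CCC2)[O:8]1`. No bond is drawn as breaking. C6-N1 drops to a single bond, and so does O8-C2. The step drawn here, read from left to right, is a 1,3-dipolar cycloaddition of a nitrone to a carbonyl group.

Let us walk round the left side of the board. C6 carries a vinyl group and one hydrogen and stands double-bonded to N1. That nitrogen bears a methyl group, a formal positive charge and O9, which has the formal negative charge. The other molecule is a ketone in a four-membered ring, with C2 as its carbonyl carbon and O8 as its carbonyl oxygen. So C6 takes the oxygen of the ketone, and O9 takes its carbon. The product holds a five-membered ring of two oxygens, one nitrogen and two carbons. Its members run C6, N1, O9, C2, O8, and C2 belongs to both rings. At the saddle point the reacting atoms form a ring of five atoms.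

What we want next is the barrier, and that word needs care, because one saddle point can be quoted as several numbers, all correct. From where do we count it? Which method do we ask? How high does it stand in each case?

What follows is electronic energy at ωB97M-V/def2-TZVP on geometries from B3LYP-D3(BJ)/def2-SVP in the gas phase wherever nothing else is named, with each barrier counted from the separated molecules. For our step, the calculation finds a 9.6 kcal/mol barrier in electronic energy above the separated molecules at ωB97M-V/def2-TZVP//B3LYP-D3(BJ)/def2-SVP in the gas phase.

The two molecules can also form a complex, the minimum at the reactant end of the path. That minimum is a starting point of its own. From it the calculation has an 18.7 kcal/mol barrier in electronic energy above the complex of the two partners at ωB97M-V/def2-TZVP//B3LYP-D3(BJ)/def2-SVP in the gas phase. How far apart do the two zeros lie on the method of the geometries? Counted from the complex of the two partners the barrier in electronic energy at B3LYP-D3(BJ)/def2-SVP in the gas phase is 11.4 kcal/mol higher than counted from the separated molecules. Keep basis-set superposition in mind: with a double-zeta basis, partners that sit close use each other's basis functions, so the complex and the saddle point both come out a few kcal/mol too low relative to the separated molecules.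

Now we hold the geometries fixed and change the method, keeping the separated molecules as our zero. On the geometries optimised at B3LYP-D3(BJ)/def2-SVP, the saddle point's and those of the minima on both sides, the barrier in electronic energy above the separated molecules in the gas phase comes to 10.0 kcal/mol at B3LYP-D3(BJ)/def2-SVP, 15.4 kcal/mol at B3LYP-D3(BJ)/def2-TZVP, 8.2 kcal/mol at PBE0-D3(BJ)/def2-SVP, 9.9 kcal/mol at ωB97X-D/def2-SVP and 9.6 kcal/mol at ωB97M-V/def2-TZVP. We write the shift of each method beside its entry on the board. First on our list, set against B3LYP-D3(BJ)/def2-SVP, B3LYP-D3(BJ)/def2-TZVP//B3LYP-D3(BJ)/def2-SVP raises the barrier, counted from the separated molecules, by 5.4 kcal/mol, both in electronic energy in the gas phase. Next on the list, set against B3LYP-D3(BJ)/def2-SVP, PBE0-D3(BJ)/def2-SVP//B3LYP-D3(BJ)/def2-SVP lowers the barrier, counted from the separated molecules, by 1.8 kcal/mol, both in electronic energy in the gas phase. Third on the list, set against B3LYP-D3(BJ)/def2-SVP, ωB97X-D/def2-SVP//B3LYP-D3(BJ)/def2-SVP moves the barrier, counted from the separated molecules, by 0.1 kcal/mol, which counts as about the same, both in electronic energy in the gas phase.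

Where does the step lead? The calculation assigns it a reaction energy in electronic energy between the minima at the two ends of the path at B3LYP-D3(BJ)/def2-SVP in the gas phase that comes to 2.3 kcal/mol. It also carries a reaction energy in electronic energy between the minima at the two ends of the path at ωB97M-V/def2-TZVP//B3LYP-D3(BJ)/def2-SVP in the gas phase that comes to -6.9 kcal/mol.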